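`COC(=O)O[c:6]1nc[cH:5][n:7][n:9]1.c1coc([C:2]#[CH:1])c1`

Two bonds have to form: C6-C2 and C5-C1. Two have to break: C6-N9 and N7-C5. I write the step down.

`COC(=O)O[c:6]1nc[cH:5][n:7][n:9]1.c1coc([C:2]#[CH:1])c1>>COC(=O)O[c:6]1nc[cH:5][cH:1][c:2]1-c1ccco1.[N:7]#[N:9]`

I read the structures. The ring of `COC(=O)O[c:6]1nc[cH:5][n:7][n:9]1` has six atoms, three of them nitrogen. C6 carries the oxygen of the carbonate group. C5 carries a hydrogen. N7 and N9 are neighbours in that ring, with N9 bonded to C6 and N7 bonded to C5. The partner is `[CH:1]#[C:2]c1ccco1`, with a furan ring on C2 and a hydrogen on C1. C1 and C2 share the triple bond of the alkyne. So C2 ends up on C6 and C1 on C5. N7 and N9 leave as `N#N`. The third nitrogen stays in the ring. What remains is `COC(=O)O[c:6]1nc[cH:5][cH:1][c:2]1-c1ccco1`, a six-membered ring with one nitrogen, the carbonate group on the atom next to that nitrogen, and the furan ring on C2.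

As drawn, from left to right, this step is a Diels-Alder reaction of a triazine or pyridazine with an alkyne in which dinitrogen leaves in the same kinetic step. From the saddle point the path followed at this level leads down to the aromatic ring and dinitrogen and passes the bicyclic adduct's geometry without stopping at a minimum.

Numbers need terms, so I fix them now. The setting, unless another is named: electronic energy, B3LYP-D3(BJ)/def2-SVP, the gas phase, with a barrier measured from the complex of the two partners. By bond order is meant the Wiberg bond order in the IAO basis, by charge the IAO charge.

I look at the pairs C5 and C1, C6 and C2, and at the ring bonds C6-N9 and N7-C5. 2% into the stretch of the path in which the bonds change, the electronic energy at B3LYP-D3(BJ)/def2-SVP in the gas phase stands at 19.0 kcal/mol above the complex of the two partners; C6-C2 is 2.73 Å long (bond order 0.06), C5-C1 is 2.29 Å long (0.14), C6-N9 is 1.34 Å long (1.35), N7-C5 is 1.35 Å long (1.40).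

Where does the transition state lie? 15% of the stretch of the path in which the bonds change lies before the transition state. The four forming and breaking bonds have made 19% of their change in bond order at the transition state, on average: by that measure (under 40% early, over 60% late) it is early; where it lies on the way, in per cent of the stretch, is another measure.

How high is that saddle point? The climb comes out as a barrier of 26.7 kcal/mol above the complex of the two partners, in electronic energy at B3LYP-D3(BJ)/def2-SVP in the gas phase. Beside it stands a barrier of 31.4 kcal/mol above the complex of the two partners, in electronic energy at ωB97M-V/def2-TZVP//B3LYP-D3(BJ)/def2-SVP in the gas phase.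

Which new bond has come further at the saddle point? At the transition state, C5-C1 is further along than C6-C2. Which of C5-C1 and C6-N9 has moved further there? At the transition state, C5-C1 is further along than C6-N9.

Do the four bonds change together or one after the other? Along the path C5-C1 changes before C6-C2. Along the path C6-N9 lags behind C6-C2, and along the path N7-C5 lags behind C6-C2. Along the path N7-C5 and C6-N9 change together.

Where along the stretch does each bond reach the midpoint of its change? C5-C1 reaches half of its change at 22% of the stretch of the path in which the bonds change, and C6-C2 reaches half of its change at 39% of that stretch. N7-C5 reaches half of its change at 67% of that stretch, and C6-N9 reaches half of its change at 70% of that stretch. The path runs in two stages through a single transition state, with no minimum between them.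

I turn to the same four bonds once more: C6-N9, N7-C5, C5-C1 and C6-C2. 99% into the stretch of the path in which the bonds change, the electronic energy at B3LYP-D3(BJ)/def2-SVP in the gas phase stands at 57.2 kcal/mol below the complex of the two partners; C6-C2 is 1.42 Å long (bond order 1.24), C5-C1 is 1.41 Å long (1.37), C6-N9 is 2.22 Å long (0.10), N7-C5 is 2.35 Å long (0.08).

At 99% of that stretch the path is not yet at its end: the energy there lies 38.7 kcal/mol above the minimum at the product end of the path. The calculation gives a reaction energy of -95.9 kcal/mol between the minima at the two ends of the path, in electronic energy at B3LYP-D3(BJ)/def2-SVP in the gas phase.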